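`Fc1cc(F)cc([C@H:5]([CH2:7][CH:3]=[CH2:8])[CH:6]=[CH2:1])c1>>Fc1cc(F)cc(/[CH:5]=[CH:6]\[CH2:1][CH2:8][CH:3]=[CH2:7])c1`

`O=[N+]([O-])[C@H:5]([CH2:7][CH:3]=[CH2:8])[CH:6]=[CH2:1]>>O=[N+]([O-])/[CH:5]=[CH:6]\[CH2:1][CH2:8][CH:3]=[CH2:7]`

Taken from left to right as drawn, the one reaction is a Cope rearrangement and so is the other.

The single change between the two structures is the group on C5: a 3,5-difluorophenyl ring in the 3,5-difluorophenyl member, a nitro group in the nitro member. The ring is joined to C5 through a ring carbon, the nitro group through its nitrogen. On the left-hand side of each reaction stands an open-chain diene with C5 as its branching carbon: C5 carries that group, one hydrogen, C6 and C7, with one double bond between C6 and C1 and another between C3 and C8. On the right-hand side stands an unbranched chain of six carbons, running C5, C6, C1, C8, C3, C7. C8-C1 forms as a new bond and C7-C5 breaks. C5-C6 rises to a double bond, C3-C7 rises to a double bond, C6-C1 drops to a single bond, and C8-C3 drops to a single bond. The double bond at C5 is drawn cis, with the group and C1 on the same side. The changed group sits directly on C5, an atom whose bonds change, on both sides of each reaction. On the left-hand side C5 is one end of C7-C5; on the right-hand side it is the end of the chain.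

The reaction energies compared come from the single level B3LYP-D3(BJ)/def2-SVP, for the gas phase; which member has the lower, that is the more negative, reaction energy is said only for differences above 1.0 kcal/mol; the structures of reactants and products were optimised once, at B3LYP-D3(BJ)/def2-SVP, and their harmonic frequencies come from that level too; for both members the reaction energy is taken between the reactant and the product, each at its lowest located minimum, right-hand side less left-hand side; each free energy is that of ideal gases at 1 atm and 298.15 K.

The 3,5-difluorophenyl member has a reaction energy of -4.2 kcal/mol in electronic energy, the nitro member one of 0.7 kcal/mol: the 3,5-difluorophenyl member is lower in reaction energy by 4.9 kcal/mol.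

The 3,5-difluorophenyl member's reaction energy in free energy amounts to -2.9 kcal/mol, the nitro member's to 1.3 kcal/mol; the difference comes to 4.2 kcal/mol, and the lower value belongs to the 3,5-difluorophenyl member.

The difference, the nitro member's reaction energy less the 3,5-difluorophenyl member's, is itself a reaction energy: that of a formal exchange, the nitro member's reaction run forwards and the 3,5-difluorophenyl member's run backwards.

The step from electronic energy to free energy changes the reaction energy of the 3,5-difluorophenyl member by +1.3 kcal/mol and that of the nitro member by +0.6 kcal/mol; the difference was +4.9 kcal/mol and becomes +4.2 kcal/mol: a change of 0.7 kcal/mol.

For 218 pairs from 172 reactions of the class, a reaction energy shifts by 0.6 kcal/mol in the median, a difference by 0.7 kcal/mol (sizes only); eight in ten differences change by 1.1 kcal/mol at most; of 157 pairs with a lower member in electronic energy, that member is still the lower in free energy in 135, the other one in none, and the call is too close in 22; this pair is part of that count.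

Looking ahead to the next pair of this class, the difference in electronic energy serves as the estimate in free energy, to within 1.1 kcal/mol eight times out of ten; in 135 of the 157 ranked pairs the lower member stays the same; single reaction energies are shifted no more than differences in this class: 0.6 kcal/mol against 0.7 kcal/mol in the median; the accuracy of the harmonic treatment is not what these counts test.

For this pair the rule is off by 0.7 kcal/mol, a miss within the 1.1 kcal/mol that covers eight pairs in ten; and the 3,5-difluorophenyl member keeps the lower reaction energy from electronic energy to free energy.

How often such an estimate holds was counted on some computed cases of the class; for further cases it may hold less often.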